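The forecaster could see the structures, the bonds that change, the level and the medium, and it could see no number of the calculation. The reaction as drawn is `C[N-:7][N+:9]#[C:8]C(F)(F)F.c1coc(C[C:2]#[CH:5])n1>>C[n:7]1[n:9][c:8](C(F)(F)F)[c:2](Cc2ncco2)[cH:5]1`. The step drawn here, read from left to right, is a 1,3-dipolar cycloaddition of a nitrile imine to an alkyne. Partner A is `C[N-:7][N+:9]#[C:8]C(F)(F)F`, which bears N7, C8 and N9, and partner B is `[CH:5]#[C:2]Cc1ncco1`, which bears C2 and C5. In partner A, N9 stands between N7 and C8, the methyl group sits on N7, and the trifluoromethyl group sits on C8. In partner B, C5 is the terminal alkyne carbon with its hydrogen, and C2 carries the methylene link to the oxazole ring. The bonds C8-C2 and N7-C5 form, and a new ring of five atoms closes, made up of N7, N9, C8, C2 and C5. The drawn pairing places the trifluoromethyl group and the oxazolylmethyl group on adjacent atoms of that ring.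

The forecaster reasoned that the trifluoromethyl group would pull electron density out of partner A and lower its empty orbital. It judged that partner A would be the electron-accepting side toward an alkyne whose tether should act as a mild donor. The forecaster reasoned that the adjacent placing of the two groups would cost extra energy compared with the opposite orientation. It concluded that the barrier would carry that penalty on top of the value expected for plain alkynes. The forecaster reasoned that the carbon end of partner A should carry the larger orbital coefficient. C8-C2 should therefore be the shorter of the two forming bonds, and N7-C5 should be the longer one. The forecaster judged that the step would be strongly exothermic. It expected an early transition state, with both partners still nearly intact.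

The optimised transition state has C8-C2 measuring 2.35 Å at the transition state, and the forecast of 2.25 Å for C8-C2 came out 0.10 Å too short, which counts as a hit. The nitrogen end of the new ring shows N7-C5 measuring 2.45 Å; the forecast of 2.40 Å for N7-C5 came out 0.05 Å too short, which counts as a hit. For comparison, the path closes with C8-C2 measuring 1.42 Å at the product end of the path and N7-C5 measuring 1.36 Å.

Lengths give one view of the saddle point, and electron counts give another. By bond order is meant the Wiberg bond order in the IAO basis, by charge the IAO charge, at B3LYP-D3(BJ)/def2-SVP. On that measure the transition state has a C8-C2 bond order of 0.21 at the transition state and an N7-C5 bond order of 0.18. Inside the partners, the same structure has an N9-N7 bond order of 1.55, a C8-N9 bond order of 2.01 and a C2-C5 bond order of 2.65. C8-C2 has made 16% of its change in bond order, and N7-C5 has made 14% of its change in bond order. The two forming bonds have made 15% of their change in bond order on average, with a synchronicity of 0.93 at the transition state. At the transition state, C8-C2 and N7-C5 are about equally far along. Along the path the bonds change in one stage. The blind forecast that the transition state would be early holds: this is an early transition state.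

The electronic side of the encounter comes next. Across the frontier orbitals, the gap from the HOMO of partner A to the LUMO of partner B at B3LYP-D3(BJ)/def2-SVP, 6.7 eV, is larger than the gap from the HOMO of partner B to the LUMO of partner A at B3LYP-D3(BJ)/def2-SVP, 5.4 eV. The transition state has a net charge of 0.01 e on partner A at the transition state and a net charge of -0.01 e on partner B at the transition state.

The remaining question is the energy. As to the convention, energies are given in electronic energy at ωB97M-V/def2-TZVP//B3LYP-D3(BJ)/def2-SVP in the gas phase and a barrier is counted from the separated molecules, unless something else is named. Reaching the geometry of the transition state has a price for each molecule: the electronic distortion energy of partner B at B3LYP-D3(BJ)/def2-SVP in the gas phase, 5.1 kcal/mol, is smaller than that of partner A, 10.2 kcal/mol. Against that price stands an electronic interaction energy of -11.7 kcal/mol between the two distorted partners at the transition state at B3LYP-D3(BJ)/def2-SVP in the gas phase. The step as a whole has a reaction energy that comes to -118.4 kcal/mol in electronic energy between the separate, relaxed molecules of the two sides at ωB97M-V/def2-TZVP//B3LYP-D3(BJ)/def2-SVP in the gas phase. The first value for the climb is a barrier that comes to 3.5 kcal/mol in electronic energy above the separated molecules at B3LYP-D3(BJ)/def2-SVP in the gas phase. The closing value is a barrier that comes to 8.4 kcal/mol in electronic energy above the separated molecules at ωB97M-V/def2-TZVP//B3LYP-D3(BJ)/def2-SVP in the gas phase; the blind forecast of 14.0 kcal/mol for the barrier in electronic energy above the separated molecules at ωB97M-V/def2-TZVP//B3LYP-D3(BJ)/def2-SVP in the gas phase came out 5.6 kcal/mol too high.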